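The bonds to make and to break can be read off the labels of the reaction as drawn: `CC(=O)[N-:7][N+:8](C)=[CH2:9].N#C[CH:6]=[CH2:2]>>CC(=O)[N:7]1[N:8](C)[CH2:9][CH2:2][C@@H:6]1C#N`. As drawn, from left to right, this step is a 1,3-dipolar cycloaddition of an azomethine imine to an alkene. Two bonds form, C9-C2 and N7-C6. C9-N8 drops to a single bond, and C2-C6 drops to a single bond. No bond breaks outright, and no atom leaves: every atom of both molecules ends up in the one product.

The azomethine imine, `[CH2:9]=[N+:8](C)[N-:7]C(C)=O`, carries the formal charges on its two neighbouring nitrogens. N7 is drawn with the negative charge and bears an acetyl group. N8 is drawn with the positive charge and bears a methyl group. C9 is the carbon end of this unit, a methylene group with two hydrogens, double-bonded to N8.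

The second molecule, `[CH2:2]=[CH:6]C#N`, has a carbon-carbon double bond with a cyano group at one end. C6 bears that cyano group and one hydrogen, and C2 is the plain methylene end with two hydrogens. As drawn, the two methylene ends meet, C9 with C2, and N7 meets the carbon that bears the cyano group, C6. The carbonyl group of the acetyl unit and the triple bond of the cyano group stand unchanged on both sides of the arrow.

The product, `CC(=O)[N:7]1[C@@H:6](C#N)[CH2:2][CH2:9][N:8]1C`, holds a new ring of five atoms, N7, N8, C9, C2 and C6, with the two nitrogens side by side and no formal charge on either. C6 now bears the cyano group, one hydrogen and N7, and it is drawn as a stereocentre of one configuration.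

Gas phase, electronic energies, barriers from the separated molecules; the geometries come from B3LYP-D3(BJ)/def2-SVP. This step's numbers are for its exo transition state, which lies above the endo one. Between B3LYP-D3(BJ)/def2-SVP and ωB97M-V/def2-TZVP this step's barrier moves by +6.4 kcal/mol: from 2.9 kcal/mol to 9.3 kcal/mol. In its class, 95 steps computed alike, the same change comes to +5.7 kcal/mol in the median and to between +5.0 kcal/mol and +7.1 kcal/mol in eight of ten: this step lies inside that span. Add the class's median to a barrier at B3LYP-D3(BJ)/def2-SVP: in eight of ten or more of these steps the sum lay within 1.4 kcal/mol of the barrier at ωB97M-V/def2-TZVP; on a next step of the class allow for as much. Held against this step: the sum, 8.6 kcal/mol, lies 0.7 kcal/mol from the barrier at ωB97M-V/def2-TZVP, 9.3 kcal/mol: inside the allowance.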